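The reaction as drawn is `C/[CH:1]=[CH:8]/[CH:5]=[CH2:7].O=C1C=C(Br)C(=O)[CH:4]=[CH:9]1>>C[C@@H:1]1[CH:8]=[CH:5][CH2:7][C@@H:4]2C(=O)C(Br)=CC(=O)[C@H:9]12`. On the diene, a methyl group sits on C1, one end of the chain C1, C8, C5, C7, and C7 is a plain methylene end. On the dienophile, C4 and C9 are the two carbons of a double bond in a six-membered ring, and each of them is bonded to a carbonyl carbon. The bromine sits on the other double bond of that ring, on the carbon next to the carbonyl group that C4 carries.

The step drawn here, read from left to right, is a Diels-Alder reaction.

The bonds C7-C4 and C1-C9 form. C5-C8 rises to a double bond, while C8-C1, C7-C5 and C4-C9 each drop to a single bond. The saddle point is endo, and its reacting atoms form a ring of six atoms.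

The forecaster reasoned that the two carbonyl groups beside C4-C9 would make the ring a strong acceptor. It reasoned that the bromine would pull further electron density out of that ring. The forecaster expected this to lower the empty orbital energy and to favour the encounter. It concluded that the pair should react with ease. For the overall energy, the forecaster expected the trade of two pi bonds for two sigma bonds to be strongly downhill. It expected part of that gain to be offset by the lost conjugation of C4-C9 with its carbonyl groups. The forecaster assumed a further cost in forming the fused bicyclic product.

How high the climb is calls for an energy. The setting, unless another is named: electronic energy, ωB97M-V/def2-TZVP//B3LYP-D3(BJ)/def2-SVP, the gas phase, with a barrier measured from the separated molecules. The calculation gives a barrier of 10.8 kcal/mol in electronic energy above the separated molecules at ωB97M-V/def2-TZVP//B3LYP-D3(BJ)/def2-SVP in the gas phase. The blind forecast of 15.0 kcal/mol for the barrier in electronic energy above the separated molecules at ωB97M-V/def2-TZVP//B3LYP-D3(BJ)/def2-SVP in the gas phase proved 4.2 kcal/mol too high.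

The count can also begin at the complex of the two partners, the minimum at the reactant end of the path. From that minimum, the same saddle point stands at a barrier of 15.2 kcal/mol in electronic energy above the complex of the two partners at ωB97M-V/def2-TZVP//B3LYP-D3(BJ)/def2-SVP in the gas phase. The gap between the two zeros can also be read on the geometry's own level. Counted from the complex of the two partners the barrier in electronic energy at B3LYP-D3(BJ)/def2-SVP in the gas phase is 8.4 kcal/mol higher than counted from the separated molecules. One caution: in a basis of this size each partner borrows the other's basis functions once the two are close, which lowers the complex and the transition state by a few kcal/mol against the separated molecules (basis-set superposition).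

The next variable is the level of theory. Level after level on the same structures (the saddle point and the minima on both sides, from B3LYP-D3(BJ)/def2-SVP), the barrier in electronic energy above the separated molecules in the gas phase reads 3.7 kcal/mol at B3LYP-D3(BJ)/def2-SVP, 3.2 kcal/mol at B3LYP-D3(BJ)/6-31G(d), 4.4 kcal/mol at PBE0-D3(BJ)/def2-TZVP, 11.9 kcal/mol at ωB97X-D/def2-TZVP and 10.8 kcal/mol at ωB97M-V/def2-TZVP. Taken one at a time, with B3LYP-D3(BJ)/def2-SVP as the reference, B3LYP-D3(BJ)/6-31G(d)//B3LYP-D3(BJ)/def2-SVP moves the barrier, counted from the separated molecules, by no more than 0.5 kcal/mol, in electronic energy in the gas phase: the two values count as about the same. Next in line, with B3LYP-D3(BJ)/def2-SVP as the reference, PBE0-D3(BJ)/def2-TZVP//B3LYP-D3(BJ)/def2-SVP moves the barrier, counted from the separated molecules, by no more than 0.7 kcal/mol, in electronic energy in the gas phase: the two values count as about the same. In the third comparison, with B3LYP-D3(BJ)/def2-SVP as the reference, ωB97X-D/def2-TZVP//B3LYP-D3(BJ)/def2-SVP gives a barrier, counted from the separated molecules, that is 8.2 kcal/mol higher, in electronic energy in the gas phase.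

What remains is where the step leads. The path ends with a reaction energy that comes to -37.9 kcal/mol in electronic energy between the minima at the two ends of the path at ωB97M-V/def2-TZVP//B3LYP-D3(BJ)/def2-SVP in the gas phase. The geometry's own level gives a reaction energy that comes to -31.9 kcal/mol in electronic energy between the minima at the two ends of the path at B3LYP-D3(BJ)/def2-SVP in the gas phase. The same step also carries a reaction energy that comes to -42.4 kcal/mol in electronic energy between the separate, relaxed molecules of the two sides at ωB97M-V/def2-TZVP//B3LYP-D3(BJ)/def2-SVP in the gas phase. The blind forecast of -30.0 kcal/mol for the reaction energy in electronic energy between the separate, relaxed molecules of the two sides at ωB97M-V/def2-TZVP//B3LYP-D3(BJ)/def2-SVP in the gas phase proved 12.4 kcal/mol too high.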